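In the enals `O=C/[CH:1]=[CH:3]/C(F)(F)F` and `O=C/[CH:1]=[CH:3]/c1ccco1`, the reacting double bond runs from C1 to C3. C1 bears the aldehyde group, and C3 bears the one group that differs: a trifluoromethyl group in one member and a 2-furyl group in the other. The partner in both members is the nitrile oxide `C=C[C:6]#[N+:7][O-:4]`, whose carbon C6 bears a vinyl group and whose oxygen O4 sits on N7. The bonds C6-C1 and O4-C3 form. The product `C=C[C:6]1=[N:7][O:4][C@H:3](C(F)(F)F)[C@H:1]1C=O` holds a five-membered ring with C1 and C3 as neighbours. The varied group thus stands directly on an atom that gains a bond.

The forecaster reasoned that the filled orbital of the dipole would meet the empty orbital of the enal. It reasoned that this pairing would be weighted on O4 and C3. The forecaster argued that a group lowering that empty orbital should lower the barrier. The trifluoromethyl group was thought to be a strong inductive acceptor that should sharpen the electrophilic character of C3. The forecaster pictured the furan ring as electron-rich and expected it to push density into the enal and raise the empty orbital. It also expected some conjugation between the furan ring and the double bond to be lost as C3 turned tetrahedral, and that loss should cost energy. The forecaster expected the trifluoromethyl member to have the lower barrier and guessed the size of the gap as well.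

Unless something else is named, an energy here is an electronic energy at ωB97M-V/def2-TZVP on geometries from B3LYP-D3(BJ)/def2-SVP in the gas phase, and a barrier is counted from the separated molecules. The blind forecast that the trifluoromethyl member would have the lower barrier holds: the barrier in electronic energy above the separated molecules at ωB97M-V/def2-TZVP//B3LYP-D3(BJ)/def2-SVP in the gas phase for the 2-furyl member, 11.4 kcal/mol, is higher than that for the trifluoromethyl member, 9.0 kcal/mol. For the size of the gap, the blind forecast of 3.0 kcal/mol for the gap by which the trifluoromethyl member would lie below the other, both barriers taken in electronic energy above the separated molecules at ωB97M-V/def2-TZVP//B3LYP-D3(BJ)/def2-SVP in the gas phase, came out 0.6 kcal/mol too large, which counts as a hit. In the calculation, the barrier in electronic energy above the separated molecules at ωB97M-V/def2-TZVP//B3LYP-D3(BJ)/def2-SVP in the gas phase of the 2-furyl member lies 2.4 kcal/mol above that of the trifluoromethyl member. For a second reading of the two barriers, the barrier in electronic energy above the separated molecules at B3LYP-D3(BJ)/def2-SVP in the gas phase for the trifluoromethyl member, 4.8 kcal/mol, is lower than that for the 2-furyl member, 6.8 kcal/mol.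

Attention now turns to the atom that carries the varied group. O4-C3 is the bond that closes onto C3. O4-C3 at the transition state of the trifluoromethyl member, 2.17 Å, is shorter than that bond at the transition state of the 2-furyl member, 2.34 Å. Bond orders are Wiberg bond orders in the IAO basis, at B3LYP-D3(BJ)/def2-SVP. Measured in this way, O4-C3 has made 29% of its change in bond order at the transition state of the trifluoromethyl member, and O4-C3 has made 24% of its change in bond order at the transition state of the 2-furyl member. Then comes the other forming bond, C6-C1, at the carbon that bears the aldehyde group. C6-C1 at the transition state of the 2-furyl member, 2.12 Å, is shorter than that bond at the transition state of the trifluoromethyl member, 2.20 Å. The share of its change in bond order that C6-C1 has made at the transition state of the trifluoromethyl member, 30%, and that at the transition state of the 2-furyl member, 34%, are about the same. For the position of the saddle point along the step, the transition state is early in both members. At the end of the step stands the ring product, and the reaction energy in electronic energy between the separate, relaxed molecules of the two sides at ωB97M-V/def2-TZVP//B3LYP-D3(BJ)/def2-SVP in the gas phase for the 2-furyl member, -40.8 kcal/mol, is higher than that for the trifluoromethyl member, -48.5 kcal/mol.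

How does the barrier go with the C6-C1 distance at the transition state in this pair?

In this pair the lower barrier in electronic energy above the separated molecules at ωB97M-V/def2-TZVP//B3LYP-D3(BJ)/def2-SVP in the gas phase goes with the longer C6-C1 distance at the transition state.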